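The forecaster's first thought on seeing `c1cccc(c1)-c1oc2c([C@H](c3ccccc3)[CH:4]=[CH2:8])c(cc(O)c2c(c1)=O)O.[C:2](#[N+:9][O-:6])C1CCCCC1>>[C@H:4]1([O:6][N:9]=[C:2](C2CCCCC2)[CH2:8]1)[C@H](c1c(O)cc(c2c(=O)cc(-c3ccccc3)oc12)O)c1ccccc1` was that a three-atom dipole should add across a terminal alkene in a single step. This is a cycloaddition of a nitrile oxide to a terminal alkene. The forecaster was given the structures, the changing bonds, the method and the questions, and no number. Read off the drawing, C8-C2 and C4-O6 form between the partners. The product carries a new five-membered ring.

How long should the two contacts be at the transition state? The forecaster expected the carbon-carbon bond to be the further formed of the two, with C8-C2 the shorter contact. The forecaster reasoned that oxygen would approach the substituted carbon C4, so C4-O6 should stay the longer contact. The forecaster thought the branched substituent at C4 would widen this contact and would not shorten it.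

How high should the barrier be? The forecaster judged the alkene to be unactivated, with no conjugation to help it. The forecaster reasoned that the cyclohexyl group would offer little electronic help. The forecaster expected release of the high-energy dipole to help the step. The forecaster pictured the substrate binding the polar dipole through its phenol hydroxyl groups and flat rings. Part of that binding should be lost once the dipole moves to the vinyl group, and that loss should raise the apparent barrier.

What does the calculation give for the height? Behind both energies and geometries stands the neural network potential OrbMol v2. The potential mimics ωB97M-V with def2-TZVPD. A small network taught on related steps at the potential's target DFT level corrected both geometries and energies. Gas-phase electronic energy is meant, measured from the complex of the two partners. The climb comes out as a 19.4 kcal/mol barrier. The blind forecast of 17.0 kcal/mol for the barrier lay 2.4 kcal/mol too low. Just one starting conformer and arrangement of the partners was followed.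

What separates the two sides in energy? The step as drawn carries a reaction energy that comes to -45.9 kcal/mol, from start to end of the path.

GFN2-xTB yielded charges and Wiberg bond orders. The saddle point shows a bond order of 1.70 for C8-C4 at the transition state, a bond order of 2.10 for C2-N9 and a bond order of 1.35 for N9-O6. The two forming contacts carry a bond order of 0.26 for C8-C2 and a bond order of 0.18 for C4-O6.

Charge between the partners is the next question. The substrate has given up electron density at the transition state, and the cyclohexyl nitrile oxide has taken up electron density at the transition state.

How long is the new carbon-carbon bond? The optimised structures have C8-C2 measuring 1.51 Å in the path's last minimum and C8-C2 measuring 2.18 Å in the transition structure. The guess of 2.22 Å for C8-C2 came out 0.04 Å too long.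

And the new carbon-oxygen bond? The same two structures give C4-O6 at 1.44 Å at the product end and C4-O6 measuring 2.31 Å at the saddle point. The forecast of 2.42 Å for C4-O6 turned out 0.11 Å too long.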